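`Fc1cccc([C:2]([CH:9]=[C:6]=[O:10])=[O:4])c1.C[CH:5]=[O:1]>>C[C@H:5]1[O:4][C:2](c2cccc(F)c2)=[CH:9][C:6](=[O:10])[O:1]1` is the 3-fluorophenyl member, and `c1ccc(O[C:2]([CH:9]=[C:6]=[O:10])=[O:4])cc1.C[CH:5]=[O:1]>>C[C@@H:5]1[O:4][C:2](Oc2ccccc2)=[CH:9][C:6](=[O:10])[O:1]1` is the phenoxy member.

The two reactions shown share their class: either one, taken from left to right as drawn, is a [4+2] cycloaddition of an alpha-oxoketene with a carbonyl compound to a 1,3-dioxin-4-one.

The single change between the two structures is the group on C2: a 3-fluorophenyl group in the 3-fluorophenyl member, a phenoxy group in the phenoxy member. On the left-hand side of each reaction stand two molecules, the alpha-oxoketene and acetaldehyde. In the alpha-oxoketene, C2 bears the carbonyl oxygen O4 and is joined to C9, and C9 is joined by a double bond to C6, which bears O10. In acetaldehyde, C5 bears a methyl group and the carbonyl oxygen O1. On the right-hand side stands one molecule, with a six-membered ring of the atoms C2, O4, C5, O1, C6 and C9.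

The bond changes are the same in both members. Two bonds form, O4-C5 and C6-O1. O4-C2 drops to a single bond, C5-O1 drops to a single bond, C9-C6 drops to a single bond, and C2-C9 rises to a double bond.

On the left-hand side, the changed group stands directly on C2, an atom whose bonds to O4 and C9 both change, and next to O4. On the right-hand side it stands on C2 as well, now a ring atom, again next to O4. In the 3-fluorophenyl member a carbon of the aryl ring is bound to C2, and the fluorine stands on that ring, apart from the atoms whose bonds change. In the phenoxy member the group's oxygen is bound to C2, and the phenyl ring hangs on that oxygen.

Which member has the lower, that is the more negative, reaction energy is said only for differences above 1.0 kcal/mol; the structures of reactants and products were optimised once, at B3LYP-D3(BJ)/def2-SVP, and both levels use them; gas phase and electronic energy are common to the four reaction energies; right-hand side less left-hand side, taken between the separate, relaxed molecules of the two sides: that is either member's reaction energy.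

At B3LYP-D3(BJ)/def2-SVP the 3-fluorophenyl member shows a reaction energy of -34.4 kcal/mol, the phenoxy member one of -22.0 kcal/mol; the two differ by 12.4 kcal/mol, with the 3-fluorophenyl member the lower.

The 3-fluorophenyl member's reaction energy at B3LYP-D3(BJ)/def2-TZVP amounts to -27.5 kcal/mol, the phenoxy member's to -15.1 kcal/mol: a difference of 12.4 kcal/mol, and the 3-fluorophenyl member lies lower.

The difference, the phenoxy member's reaction energy less the 3-fluorophenyl member's, is itself a reaction energy: that of a formal exchange, the phenoxy member's reaction run forwards and the 3-fluorophenyl member's run backwards.

Between B3LYP-D3(BJ)/def2-SVP and B3LYP-D3(BJ)/def2-TZVP the shifts in reaction energy are +6.9 kcal/mol for the 3-fluorophenyl member, +6.9 kcal/mol for the phenoxy member; the difference is +12.4 kcal/mol both times: unchanged to the tenth.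

In this class, where 824 pairs of 468 reactions are counted, a pair's difference changes by a median of 0.5 kcal/mol, against 7.5 kcal/mol for a reaction energy alone, both as sizes; in eight pairs out of ten the change is 1.0 kcal/mol or less; a lower member can be named at B3LYP-D3(BJ)/def2-SVP in 551 pairs: at B3LYP-D3(BJ)/def2-TZVP the same member is lower in 502, the other in none, and the call is too close in 49; this pair was itself counted.

For one more pair from the class, take the difference as it stands at B3LYP-D3(BJ)/def2-SVP and use that value at B3LYP-D3(BJ)/def2-TZVP: eight pairs out of ten stay within 1.0 kcal/mol; the lower member stays the lower in 502 of 551 pairs that can be ranked; single reaction energies are shifted at least twice as much, 7.5 kcal/mol against 0.5 kcal/mol in the median; the accuracy of either level is not what these counts test.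

The rule holds exactly here: the difference is the same to the tenth at both settings; the ranking is the same both times: the 3-fluorophenyl member lies lower at B3LYP-D3(BJ)/def2-SVP and at B3LYP-D3(BJ)/def2-TZVP.

How often such an estimate holds was counted on some computed cases of the class; for further cases it may hold less often.

The reaction energies are better taken from ωB97M-V/def2-TZVP, which on the same geometries gives -32.9 kcal/mol for the 3-fluorophenyl member and -21.1 kcal/mol for the phenoxy member.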